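Student: Which bonds have to be made and broken in `c1cc([C:1]([CH:7]=[C:8]=[O:3])=[O:4])ccn1.C[C:10]#[CH:9]>>C[c:10]1[c:8](=[O:3])[cH:7][c:1](-c2ccncc2)[o:4][cH:9]1`, and what reaction energy comes of it?

Tutor: Two bonds have to be made, O4-C9 and C8-C10, and each joins one molecule to the other. As drawn, from left to right, this step is a [4+2] cycloaddition of an alpha-oxoketene with an alkyne to a 4H-pyran-4-one. The molecule on the left holds a ketone, with O4 double-bonded to C1, and a ketene, with C7 double-bonded to C8 and C8 double-bonded to O3; a single bond joins C1 and C7. A pyridine ring stands on C1, attached through the carbon opposite its nitrogen. The partner is propyne, in which C9 and C10 share a triple bond. C9 is the terminal carbon and bears a hydrogen, and C10 bears the methyl group. The molecule on the right is a single one, built on a six-membered ring with one oxygen among its ring atoms, a ring ketone, a methyl group and the pyridine ring as a substituent. No atom pair bonded on the left stands apart on the right, and what is lost is multiple bonding. The new bond from O4 goes to the hydrogen-bearing C9, and the new bond from C8 goes to the methyl-bearing C10. O4-C1 drops to a single bond, C7-C8 drops to a single bond, and C1-C7 rises to a double bond. C9-C10, triple in propyne, is a double bond in the ring.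

Energies, geometries and harmonic frequencies alike come from B3LYP-D3(BJ)/def2-SVP, gas phase; the two reaction energies told here are taken between the separate, relaxed molecules of the two sides, as the product side's energy less the reactant side's; in this class two molecules become one. In electronic energy the reaction energy is -63.1 kcal/mol, with zero-point energy -57.4 kcal/mol: this step's correction comes to +5.7 kcal/mol. The correction is a change in zero-point energy, the energy that every vibration keeps even at absolute zero: one molecule made from two has more vibrations than the two had together. Leaving the class aside and counting all 22,029 computed steps in which two molecules become one, none larger than 28 non-hydrogen atoms, the median correction is +4.5 kcal/mol, four in five from +3.4 kcal/mol to +5.6 kcal/mol; for a similar step of a class not counted here: add 4.5 kcal/mol to its electronic reaction energy; margin 1.1 kcal/mol. That count is mostly of cycloadditions, though, and a whole class of any kind can lie outside its margin. The 277 steps counted for this class have their median correction at +5.6 kcal/mol, and four in five of the corrections lie between +5.1 kcal/mol and +6.2 kcal/mol; this step lies inside that range. The reaction energy with zero-point energy of a further step of this class is estimated by its electronic reaction energy plus 5.6 kcal/mol, the margin being 0.6 kcal/mol, that range's farthest reach from its median; both margins are on the correction between the two kinds of energy, neither on the level's own error. For this step the count of molecules alone leads to -58.6 kcal/mol, the calculation to -57.4 kcal/mol: a gap of 1.2 kcal/mol, outside the count's margin of 1.1 kcal/mol. The class's rule on this step: -63.1 kcal/mol plus 5.6 kcal/mol gives -57.5 kcal/mol, 0.1 kcal/mol from the computed -57.4 kcal/mol, inside the class's margin of 0.6 kcal/mol; the nearer estimate is the class's. This step's electronic reaction energy is better taken from ωB97M-V/def2-TZVP, which on the same geometries gives -56.1 kcal/mol.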